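I start with what is drawn. The reactant is `[H]/N=[CH:6]\[C:9](=C)/[CH:7]=[CH:3]\C`. C6 is the imine carbon: it carries one hydrogen, is doubly bonded to nitrogen, and is singly bonded to C9. C9 has a terminal methylene group on it and a single bond to C7. C7 is doubly bonded to C3, and C3 carries a methyl group.

Now the product, `[H]/N=[CH:6]\[C@H:3](C)[CH:7]=[C:9]=C`. The imine carbon C6 sits on C3. C3 is a stereocentre with a methyl group, a hydrogen, C6 and C7 around it. C9 keeps its methylene group and is now the middle carbon of an allene.

I list the changes. C6-C3 forms. C9-C6 breaks. C9-C7 rises to a double bond. C7-C3 drops to a single bond. The imine group moves from one end of the C9, C7, C3 chain to the other end. At the transition state the reacting atoms C6, C9, C7 and C3 form a ring of four atoms.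

My questions. Which of the two bonds to C6 changes before the other? Where on the path does the transition state lie? How high is the barrier?

I need conventions. On the energies: barriers are counted from the minimum at the reactant end of the path; unless something else is named they are given in electronic energy, in the gas phase, at B3LYP-D3(BJ)/def2-SVP. On the bonding: the bond orders are of Wiberg's kind, in the IAO basis.

I go to the reactant end of the stretch and look at C6 and its two partners. The calculation finds that at 2% of the stretch of the path in which the bonds change the electronic energy at B3LYP-D3(BJ)/def2-SVP in the gas phase is 27.8 kcal/mol above the minimum at the reactant end of the path, with C6-C3 at 2.69 Å (bond order 0.03), C9-C6 at 1.54 Å (0.95).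

Next I want the top of the path. I keep my eye on the same two distances from C6. In the computed profile at 55% of that stretch the energy is 90.6 kcal/mol, with C6-C3 at 2.13 Å (bond order 0.31), C9-C6 at 2.10 Å (0.31). On its position, the transition state comes at 55% of the stretch of the path in which the bonds change.

So how high is the climb? The path's own answer is a 90.6 kcal/mol barrier in electronic energy above the minimum at the reactant end of the path at B3LYP-D3(BJ)/def2-SVP in the gas phase. A second level on the same geometries yields a 94.2 kcal/mol barrier in electronic energy above the minimum at the reactant end of the path at ωB97M-V/def2-TZVP//B3LYP-D3(BJ)/def2-SVP in the gas phase.

I move past the top, toward the product end. The thing to check is where C6 stands between C9 and C3 now. There, at 75% of the stretch of the path in which the bonds change the electronic energy at B3LYP-D3(BJ)/def2-SVP in the gas phase is 70.5 kcal/mol above the minimum at the reactant end of the path, with C6-C3 at 1.89 Å (bond order 0.70), C9-C6 at 2.35 Å (0.11).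

One question remains, the sequence of the two bonds to C6. I take each bond's midpoint of change in turn. For the bond being made, C6-C3 reaches half of its change at 64% of the stretch of the path in which the bonds change. For the bond being given up, C9-C6 reaches half of its change at 45% of that stretch. As for the sequence, along the path C9-C6 changes before C6-C3.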